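Question: how high is the barrier, how long are the two forming bonds at the saddle point, and where along the way does the transition state lie when `[CH2:1]=[CH:6][C:8](=[CH2:4])C` and `C/[CH:7]=[CH:5]/[N+](=O)[O-]` combine to `CC1=CC[C@H](C)[C@@H]([N+](=O)[O-])C1`?

The forecaster thought of a ring closure between a four-carbon unit and a carbon-carbon double bond. As drawn, C1-C7 forms and C4-C5 forms, and a six-membered carbon ring results. To name the two molecules, partner A is `[CH2:1]=[CH:6][C:8](=[CH2:4])C`, which bears C1, C4, C6 and C8, and partner B is `C/[CH:7]=[CH:5]/[N+](=O)[O-]`, which bears C5 and C7.

The forecaster reasoned that the nitro group pulls electrons strongly out of the double bond that it sits on. It reasoned that the methyl-bearing four-carbon unit would supply the electrons. Such a pairing should bring the barrier below that of a cycloaddition between unactivated components. The forecaster argued that the accepting orbital would be concentrated on C7, the carbon next to the one that bears the nitro group. It thought that the donating orbital would weigh heaviest on C1, the end remote from the methyl group on C8, but this is probably mistaken, as a methyl group there usually puts the most weight on the near end, C4. From this the forecaster concluded that the contact of C1 with C7 should be tight at the saddle point, and that the contact of C4 with C5 should remain open. The methyl group on C7 was expected to stretch the tighter contact a little and to add something to the barrier. The forecaster judged that a reaction which releases energy and has an activated double bond should reach its transition state early.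

Now the calculation, beginning with geometry. The reacting atoms form a ring of six atoms at the saddle point, in the exo arrangement, and the path runs in one stage. The optimised saddle point has C1-C7 at 2.12 Å at the transition state. On this distance, the forecast of 2.20 Å for C1-C7 came out 0.08 Å too long, which counts as a hit. The other new contact appears as C4-C5 at 2.39 Å. The forecast of 2.70 Å for C4-C5 came out 0.31 Å too long. At the far end of the path the ring is closed, with C1-C7 at 1.54 Å at the product end of the path and C4-C5 at 1.52 Å.

Distances are one view of the saddle point, and bond orders are another. For what comes next, bond orders are Wiberg bond orders in the IAO basis, at B3LYP-D3(BJ)/def2-SVP. Among the new bonds, C1-C7 has covered 41% of the way to its product bond order at the transition state, and C4-C5 has covered 28% of the way to its product bond order. In the carbon frame that has to rearrange, the calculation finds a C6-C8 bond order of 1.32 and a C7-C5 bond order of 1.43. Over both new bonds, the two forming bonds have made 34% of their change in bond order on average. As to the position of the saddle point, the blind forecast that the transition state would be early holds: this is an early transition state.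

The energies remain. A convention is needed here: energies are given in electronic energy at ωB97M-V/def2-TZVP//B3LYP-D3(BJ)/def2-SVP in the gas phase, unless something else is named, and a barrier is counted from the separated molecules. The frontier orbitals of the two molecules come in as gaps: the gap from the HOMO of partner A to the LUMO of partner B at B3LYP-D3(BJ)/def2-SVP, 4.0 eV, is smaller than the gap from the HOMO of partner B to the LUMO of partner A at B3LYP-D3(BJ)/def2-SVP, 7.2 eV. Splitting the climb into the cost of bending each molecule and what their contact returns, the 18.6 kcal/mol of electronic energy to distort partner A, the 12.6 kcal/mol of electronic energy to distort partner B and the electronic interaction energy of -19.7 kcal/mol between them add up to the barrier of 11.5 kcal/mol in electronic energy above the separated molecules at B3LYP-D3(BJ)/def2-SVP in the gas phase. A continuum of toluene was also tried: going from the gas phase to a conductor-like polarizable continuum model of toluene at B3LYP-D3(BJ)/def2-SVP, in electronic energy, moves the barrier, counted from the separated molecules, by 0.4 kcal/mol, which counts as about the same. The whole reaction comes with a -49.7 kcal/mol reaction energy in electronic energy between the separate, relaxed molecules of the two sides at ωB97M-V/def2-TZVP//B3LYP-D3(BJ)/def2-SVP in the gas phase. For the height of the saddle point itself the computed answer is an 18.6 kcal/mol barrier in electronic energy above the separated molecules at ωB97M-V/def2-TZVP//B3LYP-D3(BJ)/def2-SVP in the gas phase. Against that figure, the blind forecast of 15.5 kcal/mol for the barrier in electronic energy above the separated molecules at ωB97M-V/def2-TZVP//B3LYP-D3(BJ)/def2-SVP in the gas phase came out 3.1 kcal/mol too low.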